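`C/[C:2](=[CH:3]/[C:6](C(F)(F)F)=[O:8])[O:1][C:9](=O)c1cccc([N+](=O)[O-])c1`

A: The bonds to name are O8-C9 and O1-C9, and this is the reaction: `C/[C:2](=[CH:3]/[C:6](C(F)(F)F)=[O:8])[O:1][C:9](=O)c1cccc([N+](=O)[O-])c1>>C[C:2](/[CH:3]=[C:6](/C(F)(F)F)[O:8][C:9](=O)c1cccc([N+](=O)[O-])c1)=[O:1]`. O8-C9 forms and O1-C9 breaks.

B: What does the rest of the chain do?

A: C9 is the carbonyl carbon of the acyl group with the nitrophenyl ring. On the left, O1 links it to C2, which carries the methyl group, and O8 is a carbonyl oxygen on C6, which carries the trifluoromethyl group. On the right, the same acyl group stands on O8. C3-C2 drops to a single bond and C6-C3 rises to a double bond. C2-O1 rises to a double bond and O8-C6 drops to a single bond.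

B: What kind of step is that?

A: As drawn, from left to right, this step is a 1,5-shift of an acyl group between the two oxygens of an enol ester of a 1,3-dicarbonyl compound.

B: Where do the structures of the path come from?

A: The saddle point and the minima on both sides were optimised at B3LYP-D3(BJ)/def2-SVP. Every other level is a single point on those structures.

B: Then two questions are open. How high is the barrier at each level, and what does going from the geometry's own level to each of the others do to it? What are the terms of the count?

A: The level is B3LYP-D3(BJ)/def2-SVP in the gas phase and the energies are given in electronic energy, unless something else is named; a barrier is counted from the reactant at its lowest located minimum.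

B: Shifts first, then. Start with B3LYP/6-31G(d).

A: In electronic energy in the gas phase, the change from B3LYP-D3(BJ)/def2-SVP to B3LYP/6-31G(d)//B3LYP-D3(BJ)/def2-SVP moves the barrier, counted from the reactant at its lowest located minimum, by 0.3 kcal/mol, which counts as about the same.

B: Now PBE0-D3(BJ)/def2-SVP.

A: In electronic energy in the gas phase, the change from B3LYP-D3(BJ)/def2-SVP to PBE0-D3(BJ)/def2-SVP//B3LYP-D3(BJ)/def2-SVP moves the barrier, counted from the reactant at its lowest located minimum, by 0.1 kcal/mol, which counts as about the same.

B: And ωB97X-D/def2-SVP?

A: In electronic energy in the gas phase, the change from B3LYP-D3(BJ)/def2-SVP to ωB97X-D/def2-SVP//B3LYP-D3(BJ)/def2-SVP raises the barrier, counted from the reactant at its lowest located minimum, by 2.6 kcal/mol.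

B: That leaves the two basis sets with M06-2X/6-31G(d) and M06-2X/6-311+G(d,p).

A: In electronic energy in the gas phase, the change from B3LYP-D3(BJ)/def2-SVP to M06-2X/6-31G(d)//B3LYP-D3(BJ)/def2-SVP raises the barrier, counted from the reactant at its lowest located minimum, by 3.9 kcal/mol. For the second of them, in electronic energy in the gas phase, the change from B3LYP-D3(BJ)/def2-SVP to M06-2X/6-311+G(d,p)//B3LYP-D3(BJ)/def2-SVP raises the barrier, counted from the reactant at its lowest located minimum, by 4.1 kcal/mol.

B: Now the barriers themselves, in the same order, from the geometry's own level onward.

A: The step faces a barrier in electronic energy above the reactant at its lowest located minimum at B3LYP-D3(BJ)/def2-SVP in the gas phase that comes to 15.7 kcal/mol. Among the single points, the calculation has a barrier in electronic energy above the reactant at its lowest located minimum at B3LYP/6-31G(d)//B3LYP-D3(BJ)/def2-SVP in the gas phase that comes to 15.4 kcal/mol. Next comes a barrier in electronic energy above the reactant at its lowest located minimum at PBE0-D3(BJ)/def2-SVP//B3LYP-D3(BJ)/def2-SVP in the gas phase that comes to 15.8 kcal/mol. Then stands a barrier in electronic energy above the reactant at its lowest located minimum at ωB97X-D/def2-SVP//B3LYP-D3(BJ)/def2-SVP in the gas phase that comes to 18.3 kcal/mol. The series goes on with a barrier in electronic energy above the reactant at its lowest located minimum at M06-2X/6-31G(d)//B3LYP-D3(BJ)/def2-SVP in the gas phase that comes to 19.6 kcal/mol. It closes with a barrier in electronic energy above the reactant at its lowest located minimum at M06-2X/6-311+G(d,p)//B3LYP-D3(BJ)/def2-SVP in the gas phase that comes to 19.8 kcal/mol.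

B: And what separates the two sides of the step, reactant and product?

A: The step has a reaction energy of 0.5 kcal/mol in electronic energy between the separate, relaxed molecules of the two sides at B3LYP-D3(BJ)/def2-SVP in the gas phase. Among the single points, the first entry is a reaction energy of 0.4 kcal/mol in electronic energy between the separate, relaxed molecules of the two sides at B3LYP/6-31G(d)//B3LYP-D3(BJ)/def2-SVP in the gas phase. Next comes a reaction energy of 0.5 kcal/mol in electronic energy between the separate, relaxed molecules of the two sides at PBE0-D3(BJ)/def2-SVP//B3LYP-D3(BJ)/def2-SVP in the gas phase. Then stands a reaction energy of 0.3 kcal/mol in electronic energy between the separate, relaxed molecules of the two sides at ωB97X-D/def2-SVP//B3LYP-D3(BJ)/def2-SVP in the gas phase. The series goes on with a reaction energy of -0.1 kcal/mol in electronic energy between the separate, relaxed molecules of the two sides at M06-2X/6-31G(d)//B3LYP-D3(BJ)/def2-SVP in the gas phase. It closes with a reaction energy of 0.2 kcal/mol in electronic energy between the separate, relaxed molecules of the two sides at M06-2X/6-311+G(d,p)//B3LYP-D3(BJ)/def2-SVP in the gas phase.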